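What happens at each atom of this step, and how far can I carry its numbers to another step of the same class?

Start with the groups in the drawing, `CO[B:3](OC)[CH2:6][C:7]#[C:4]c1ccoc1.[CH2:8]=[O:5]>>CO[B:3](OC)[O:5][CH2:8][C:4](c1ccoc1)=[C:7]=[CH2:6]`: B3 carries two methoxy groups, and C4 carries a furan ring.

As drawn, from left to right, this step is a propargylboration of an aldehyde, in which the far end of the triple bond takes the carbonyl carbon over a ring of six.

On the left stand two molecules. The boron compound `CO[B:3]([CH2:6][C:7]#[C:4]c1ccoc1)OC` is a dimethyl ester of a boronic acid, and the third substituent on B3 is the methylene carbon C6. C6 is bonded to C7, and C7 is joined by a triple bond to C4. The furan ring is attached to C4 through its beta carbon. The partner `[CH2:8]=[O:5]` is formaldehyde, in which C8 bears two hydrogens and a double bond to O5.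

On the right stands one molecule, `[CH2:6]=[C:7]=[C:4]([CH2:8][O:5][B:3](OC)OC)c1ccoc1`. It is an allene, with C7 as its middle carbon and C6 as a methylene end. It is also a borate ester: three oxygens surround B3, and O5 is one of them. C8 is now a methylene group between C4 and O5.

Two bonds form, C4-C8 and B3-O5. One bond breaks, C6-B3. C7-C6 rises to a double bond, and O5-C8 drops to a single bond. C4-C7, drawn triple on the left, is drawn double on the right.

Only the level of the energy changes: the geometries are those of B3LYP-D3(BJ)/def2-SVP; by reaction energy is meant the difference between the separate, relaxed molecules of the two sides; electronic energies in the gas phase are used throughout.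

At B3LYP/def2-SVP this step's reaction energy is -46.3 kcal/mol; at B3LYP-D3(BJ)/def2-SVP it is -51.4 kcal/mol; that is a shift of -5.1 kcal/mol.

Over 34 counted steps of this class, the median shift is -5.1 kcal/mol, with eight of ten between -6.5 kcal/mol and -4.4 kcal/mol; among those counted, this step lies inside that span.

Given a further step of the class, take 5.1 kcal/mol off the value at B3LYP/def2-SVP, and the result estimates its reaction energy at B3LYP-D3(BJ)/def2-SVP; the margin is 1.4 kcal/mol, as far as that span reaches from the median; that margin is on the change of level alone.

Worked on this step, -46.3 kcal/mol less 5.1 kcal/mol makes -51.4 kcal/mol: the value at B3LYP-D3(BJ)/def2-SVP, to the tenth.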